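Question: how high is the barrier for the addition of `[N-]=[N+]=Cc1ccccc1` to `C=CC(N)=O`, and on what does the quoted number depend?

Start from the structures as drawn in `c1ccc([CH:6]=[N+:4]=[N-:7])cc1.NC(=O)[CH:8]=[CH2:2]>>NC(=O)[C@H:8]1[C@H:6](c2ccccc2)[N:4]=[N:7][CH2:2]1`. C6 carries a phenyl ring and one hydrogen and is joined to N4, which bears the formal positive charge. N7 is the terminal nitrogen with the formal negative charge. In the other molecule C8 bears the amide group, while C2 is an unsubstituted methylene end. C6-C8 forms and N7-C2 forms, which gives the product `NC(=O)[C@@H]1CN=N[C@H]1c1ccccc1`. At the transition state the reacting atoms form a ring of five atoms, and the amide carbonyl group is s-cis to the reacting C8-C2 double bond.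

The forecaster reasoned that the phenyl group would raise the occupied frontier orbital of the diazo partner. It reasoned that the amide group would bring down the empty orbital of the alkene, so that the orbital gap should be small. It also expected contact between the phenyl ring and the acrylamide to take something off the barrier. For the reaction energy the forecaster argued that two pi bonds would be traded for two sigma bonds, which should release much energy. It expected the lost conjugation of phenyl with the diazo group, and of amide with the alkene, to trim that gain.

Now an energy is needed, with its convention: the level is ωB97M-V/def2-TZVP//B3LYP-D3(BJ)/def2-SVP in the gas phase and the energies are given in electronic energy, unless something else is named; a barrier is counted from the separated molecules. For this saddle point the calculation finds a barrier in electronic energy above the separated molecules at ωB97M-V/def2-TZVP//B3LYP-D3(BJ)/def2-SVP in the gas phase that comes to 10.8 kcal/mol. On the height of the climb, the blind forecast of 11.0 kcal/mol for the barrier in electronic energy above the separated molecules at ωB97M-V/def2-TZVP//B3LYP-D3(BJ)/def2-SVP in the gas phase was 0.2 kcal/mol too high, which counts as a hit. The two sides of the reaction are separated by a reaction energy of -37.2 kcal/mol in electronic energy between the separate, relaxed molecules of the two sides at ωB97M-V/def2-TZVP//B3LYP-D3(BJ)/def2-SVP in the gas phase. The blind forecast of -35.0 kcal/mol for the reaction energy in electronic energy between the separate, relaxed molecules of the two sides at ωB97M-V/def2-TZVP//B3LYP-D3(BJ)/def2-SVP in the gas phase was 2.2 kcal/mol too high.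

Next, the starting point of the count. The two partners form a complex on the way to the saddle point, and counting from it leads to a barrier in electronic energy above the complex of the two partners at ωB97M-V/def2-TZVP//B3LYP-D3(BJ)/def2-SVP in the gas phase that comes to 17.8 kcal/mol. For the level of the geometry itself, counted from the complex of the two partners the barrier in electronic energy at B3LYP-D3(BJ)/def2-SVP in the gas phase is 9.1 kcal/mol higher than counted from the separated molecules. The depth of the complex is no sharp number here: in a double-zeta basis close partners borrow each other's basis functions, and that lowers both the complex and the transition state by a few kcal/mol against the separated molecules.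

Finally, the level of theory on unchanged geometries. Side by side, the barrier in electronic energy above the separated molecules in the gas phase, always with the saddle point and the minima on both sides as optimised at B3LYP-D3(BJ)/def2-SVP, comes to 7.1 kcal/mol at B3LYP-D3(BJ)/def2-SVP, 10.0 kcal/mol at M06-2X/6-311+G(d,p), 12.5 kcal/mol at M06-2X/def2-TZVP, 6.1 kcal/mol at PBE0-D3(BJ)/def2-SVP and 10.8 kcal/mol at ωB97M-V/def2-TZVP. Against the geometry's own level, in electronic energy in the gas phase, the change from B3LYP-D3(BJ)/def2-SVP to M06-2X/6-311+G(d,p)//B3LYP-D3(BJ)/def2-SVP raises the barrier, counted from the separated molecules, by 3.0 kcal/mol. With the other basis set for that functional, in electronic energy in the gas phase, the change from B3LYP-D3(BJ)/def2-SVP to M06-2X/def2-TZVP//B3LYP-D3(BJ)/def2-SVP raises the barrier, counted from the separated molecules, by 5.4 kcal/mol. For the remaining functional, in electronic energy in the gas phase, the change from B3LYP-D3(BJ)/def2-SVP to PBE0-D3(BJ)/def2-SVP//B3LYP-D3(BJ)/def2-SVP moves the barrier, counted from the separated molecules, by 1.0 kcal/mol, which counts as about the same.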